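Notes to self on the hydrogen swap in `CC(=O)C(N)CO`, giving `CC(O)C(N)C=O`. What the forecaster could see: the two drawn structures, the list of bonds that change, the level and the medium. What it could not see: any energy, any length, any bond order from the calculation.

The labelled reaction is `C[C:9](C(N)[CH2:6][OH:8])=[O:3]>>C[CH:9](C(N)[CH:6]=[O:8])[OH:3]`. Reading it off the drawing: H6 sits on the alcohol carbon C6 and ends up on the ketone carbon C9. H8 sits on the hydroxyl oxygen O8 and ends up on the carbonyl oxygen O3. That means C9-H6 forms and O3-H8 forms, while C6-H6 breaks and O8-H8 breaks. C6-O8 rises to a double bond, and C9-O3 drops to a single bond. The ketone becomes a secondary alcohol and the primary alcohol becomes an aldehyde. One carbon, the one with the amino group, stands between C6 and C9.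

Now the forecast. The forecaster pictured both hydrogens moving in a single event through a cyclic arrangement. It reasoned that the costly part would be the carbon-to-carbon hydride shift, since no acid, base or metal is there to polarise the carbonyl group. The forecaster thought that the ring would force the hydride bridge between the two carbons to be bent. It expected the proton shift between the two oxygens to be the easy part. The amino group, in the forecaster's view, could help C6 let go of its hydride a bit (probably a mistake, since the nitrogen withdraws inductively and its lone pair is not conjugated with C6), but it was expected to leave the process expensive. For the position of the saddle point the forecaster argued that the bond types on both sides are almost mirror images, so the transition state should be central. It expected H8 to be shared between the two oxygens and to sit somewhat closer to O3 than to O8.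

Next, the calculation, geometry before anything else. In the optimised saddle point the reacting atoms form a ring of six atoms. Start with the proton's new bond: the structure has O3-H8 measuring 1.09 Å at the transition state, against O3-H8 measuring 0.97 Å at the product end of the path. On that distance, the blind forecast of 1.18 Å for O3-H8 at the transition state was 0.09 Å too long, which counts as a hit. The old bond of the same proton starts as O8-H8 measuring 0.97 Å at the reactant end of the path and the saddle point has O8-H8 measuring 1.41 Å at the transition state. The forecast of 1.25 Å for O8-H8 was 0.16 Å too short. For the hydride, the saddle point shows C6-H6 measuring 1.37 Å and C9-H6 measuring 1.55 Å.

How far has each bond come? A convention to keep in mind: the bond orders are of Wiberg's kind, in the IAO basis and the charges are IAO charges, at B3LYP-D3(BJ)/def2-SVP. For the proton pair, O3-H8 stands at 69% of its change in bond order at the transition state, and O8-H8 stands at 69% of its change in bond order. For the hydride pair, C6-H6 stands at 46% of its change in bond order, and C9-H6 stands at 37% of its change in bond order. Averaged, on average the four forming and breaking bonds stand at 56% of their change in bond order. The computed path also comes with a synchronicity of 0.84 at the transition state, and along the path the bonds change in one stage. As to where the saddle point lies, the blind forecast that the transition state would be central holds: the saddle point is central.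

Last, the energy. Convention for this: barriers are counted from the minimum at the reactant end of the path; unless something else is named they are given in electronic energy, in the gas phase, at M06-2X/def2-TZVP//B3LYP-D3(BJ)/def2-SVP. The step itself comes with a 4.1 kcal/mol reaction energy in electronic energy between the minima at the two ends of the path at M06-2X/def2-TZVP//B3LYP-D3(BJ)/def2-SVP in the gas phase. A check on another functional gives a 55.5 kcal/mol barrier in electronic energy above the minimum at the reactant end of the path at ωB97M-V/def2-TZVP//B3LYP-D3(BJ)/def2-SVP in the gas phase. The number to remember for the climb is a 55.6 kcal/mol barrier in electronic energy above the minimum at the reactant end of the path at M06-2X/def2-TZVP//B3LYP-D3(BJ)/def2-SVP in the gas phase. Height of the climb: the blind forecast of 40.0 kcal/mol for the barrier in electronic energy above the minimum at the reactant end of the path at M06-2X/def2-TZVP//B3LYP-D3(BJ)/def2-SVP in the gas phase was 15.6 kcal/mol too low.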